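`C/[C:8](N)=[CH:1]\[N:7](N)[CH2:5][OH:4]`

One bond has to be made, C8-H4 forms, and two have to go: O4-H4 breaks and C5-N7 breaks. The reactant `C/[C:8](N)=[CH:1]\[N:7](N)[CH2:5][OH:4]` carries a hydroxymethyl group on N7, and N7 is joined through C1 to the carbon C8, which bears a methyl and an amino group. When the hydroxyl hydrogen H4 passes from O4 to C8 and the methylene carbon C5 leaves N7, the rest of the chain has to adjust. C5-O4 rises to a double bond, which gives formaldehyde, `[O:4]=[CH2:5]`. N7-C1 rises to a double bond, and C8-C1 drops to a single bond, which gives the second product, `C[CH:8](N)/[CH:1]=[N:7]/N`. The atoms involved are H4, O4, C5, N7, C1 and C8, and at the saddle point these reacting atoms form a ring of six.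

The saddle point and the minima on both sides of it were optimised at B3LYP-D3(BJ)/def2-SVP in the gas phase; every other level named below is a single point on those geometries. How high is the barrier of this step at the geometry's own level? What do the other levels give for the same structures? And how does the reaction energy come out at each of them? As a convention for what comes next, barriers are counted from the minimum at the reactant end of the path; unless something else is named they are given in electronic energy, in the gas phase, at B3LYP-D3(BJ)/def2-SVP.

At the geometry's own level the calculation finds a barrier of 36.5 kcal/mol in electronic energy above the minimum at the reactant end of the path at B3LYP-D3(BJ)/def2-SVP in the gas phase. With the dispersion term left out, the step has a barrier of 37.1 kcal/mol in electronic energy above the minimum at the reactant end of the path at B3LYP/def2-SVP//B3LYP-D3(BJ)/def2-SVP in the gas phase. The third level assigns it a barrier of 41.2 kcal/mol in electronic energy above the minimum at the reactant end of the path at ωB97M-V/def2-TZVP//B3LYP-D3(BJ)/def2-SVP in the gas phase.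

Now the reaction energies, in the same order of levels. Between reactant and the two products lies a 7.0 kcal/mol reaction energy in electronic energy between the minima at the two ends of the path at B3LYP-D3(BJ)/def2-SVP in the gas phase. The computed value for the next level is a 6.3 kcal/mol reaction energy in electronic energy between the minima at the two ends of the path at B3LYP/def2-SVP//B3LYP-D3(BJ)/def2-SVP in the gas phase. The last level yields a 9.5 kcal/mol reaction energy in electronic energy between the minima at the two ends of the path at ωB97M-V/def2-TZVP//B3LYP-D3(BJ)/def2-SVP in the gas phase.

There remain the shifts of the barrier against the geometry's own level. As for the dispersion term, at B3LYP-D3(BJ)/def2-SVP, in electronic energy, the D3(BJ) dispersion term moves the barrier, counted from the minimum at the reactant end of the path, by 0.6 kcal/mol, which counts as about the same. As for the third level, going from B3LYP-D3(BJ)/def2-SVP to ωB97M-V/def2-TZVP//B3LYP-D3(BJ)/def2-SVP, in electronic energy in the gas phase, raises the barrier, counted from the minimum at the reactant end of the path, by 4.7 kcal/mol.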